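Here are two drawings for you to read atom by atom, with a pencil in your hand: the first reaction is `CCC[CH:7]1[CH2:9][O:11][CH2:12]1>>CCC[CH:7]=[CH2:12].[O:11]=[CH2:9]`, and the second reaction is `C/C=C(\N)[C:6](O)([OH:8])[CH3:2]>>C/C=C(\N)[C:6](O)=[O:8].[CH4:2]`. Keep both in view, and check each thing I say against them.

What goes in on the left of the first reaction? One molecule, `CCC[CH:7]1[CH2:9][O:11][CH2:12]1`, and nothing else beside it. Its ring holds four atoms: you walk from C7 to C9, on to O11, on to C12 and back to C7. Three of those atoms are carbon and one is oxygen, and the oxygen O11 sits between the two methylene groups C9 and C12. C7 is the ring carbon with a substituent, a straight propyl chain of three carbons, and it keeps one hydrogen of its own. Trace the propyl chain along the drawing and you see that it reaches the right-hand side unchanged, still attached to C7.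

Now the bonds. Two ring bonds break, C7-C9 and O11-C12, and they share no atom. The two ring bonds that remain are C7-C12 and C9-O11. C7-C12 rises to a double bond, and C9-O11 rises to a double bond. Count the rings on the right and you find that the ring is gone: one molecule has become two. C7 and C12 are now the alkene at the tip of a chain of five carbons, and C9 with O11 is formaldehyde. Every hydrogen stays on the carbon that held it on the left, and what is new at the end is one carbon-carbon double bond and one carbon-oxygen double bond. At the saddle point the reacting atoms form a ring of four atoms, namely C7, C9, O11 and C12.

The level is ωB97M-V/def2-TZVP on geometries from B3LYP-D3(BJ)/def2-SVP in the gas phase throughout; each barrier is counted from the minimum at the reactant end of the path. A frequency calculation at B3LYP-D3(BJ)/def2-SVP gives the zero-point and thermal terms; the temperature is 298.15 K. The barrier of the first reaction, kind by kind, in kcal/mol: 70.3 (electronic energy), 66.3 (with zero-point energy), 66.7 (enthalpy), 66.3 (free energy, harmonic, 1 atm), 66.1 (free energy, low modes after Grimme, 1 M).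

Turn now to the second reaction and start again from the left. Here too one molecule goes in, `C/C=C(\N)[C:6](O)([OH:8])[CH3:2]`, and this time the chain is open. The carbon to watch is C6. It holds four single bonds: to O8, to a second hydroxyl oxygen, to the methyl carbon C2, and to an alkene carbon. That alkene carbon carries an amino group, and its double-bond partner carries one hydrogen and a methyl group of its own. C6 bears two hydroxyl groups, and O8 with H8 is one of them.

Which bonds change? Two bonds break, O8-H8 and C6-C2, and one forms, C2-H8. C6-O8 rises to a double bond. On the left H8 is bonded to O8, and on the right the former H8 is bonded to C2. C2 parts from C6 and takes H8 along, and with its three hydrogens and H8 it is methane. The other product keeps C6, now a carboxylic acid carbon with its double bond to O8 and its remaining hydroxyl group. Its chain is four carbons long, and the alkene and the amino group stand on the right just as they stood on the left. At the saddle point the reacting atoms form a ring of four atoms here too, namely C2, C6, O8 and H8.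

The barrier of the second reaction, kind by kind, in kcal/mol: 75.1 (electronic energy), 69.3 (with zero-point energy), 69.6 (enthalpy), 68.8 (free energy, harmonic, 1 atm), 68.8 (free energy, low modes after Grimme, 1 M).

Reading the atoms off both drawings, you find that one or more of the bonds that form or break in the second reaction end at a hydrogen atom, in the first reaction none does; both start from one molecule and end as more than one. Each drawing has a carbon-oxygen double bond on the right that is new, and each sends off a product of one carbon: formaldehyde in the first reaction, methane in the second. The oxygen goes different ways: in the first reaction it leaves with the one-carbon product, and in the second reaction it stays with the four-carbon product. The first reaction opens a ring and makes a new carbon-carbon double bond, and the second reaction opens none and makes a new carbon-hydrogen bond. The first drawing holds one oxygen and no nitrogen, and the second holds two oxygens and one nitrogen. The groups on the two drawings differ too: a propyl chain on the first, and on the second an alkene, an amino group and hydroxyl groups.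

A move of the standard state from 1 atm to 1 M changes neither free-energy barrier: one species goes in and one saddle point comes out in each reaction. Apart from the standard state, the last step moves the first reaction's barrier by -0.2 and the second's by 0.0 kcal/mol: the low modes' treatment after Grimme.

The second reaction's barrier is the higher in both: by 4.8 kcal/mol in electronic energy and by 2.7 kcal/mol in free energy (low modes after Grimme, 1 M), a gap narrower by 2.1 kcal/mol. Zero-point energy changes the first reaction's barrier less the second's by +1.8, the step to enthalpy by +0.1, the step to free energy by +0.4 and the last step by -0.2 kcal/mol: +2.1 kcal/mol in all, from -4.8 kcal/mol in electronic energy to -2.7 kcal/mol in free energy (low modes after Grimme, 1 M); a plus raises the first reaction's barrier against the second's. The largest of the four parts is that of zero-point energy; among pairs of this kind computed alike in which one step leads at all, it is that step in 81 of every 100. With zero-point energy the second reaction's barrier changes by -5.8 and the first reaction's by -4.0 kcal/mol: the lower step, by 1.8 kcal/mol, is the second reaction's.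

In the second reaction as drawn, O8-H8 sits in a hydroxyl group on C6, the carbon that also carries the methyl group. For the ring that opens and the carbon that gives up its methyl group, the first reaction has twelve modes above 2,500 cm-1 in the reactant and twelve at the saddle point; the second has eleven and ten; in both the first count equals the number of bonds to hydrogen atoms; the second reaction has one such mode fewer at its saddle point and one bond to hydrogen that breaks, O8-H8; the first reaction has none fewer and none that breaks. With each drawing sorted into its bonds to hydrogen and everything else, the first reaction's zero-point step has +0.2 from the modes above 2,500 cm-1 and -4.2 kcal/mol from all other modes together, the second's -5.5 and -0.3 kcal/mol: the part of the modes above 2,500 cm-1 is the lower in the second reaction, by 5.7 kcal/mol. In our pair, ring opening beside methane release, as in 82 of 100 pairs of this kind, the reaction with a hydrogen among the atoms whose bonds form or break has the lower zero-point step. The modes above 2,500 cm-1 are the stretches of the bonds to hydrogen; in the second reaction the one such bond that breaks has no stretch of that kind at the saddle point: it has become the motion over the barrier, which carries no zero-point energy: so the second reaction's barrier with zero-point energy falls; all other modes together take back 3.9 kcal/mol of the 5.7 kcal/mol that the modes above 2,500 cm-1 put between the two barriers.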